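Which bonds have to be made and broken in this step, `C[Si](C)(C)[C:9]1=[CH:5][CH2:1]O[CH2:3]1>>C[Si](C)(C)[c:9]1[cH:5][cH:1]o[cH:3]1.[H][H]`?

The step drawn here, read from left to right, is a loss of dihydrogen from a five-membered ring (a 1,4-elimination across the ring).

One bond has to be made, H1-H3, and two have to be broken, H1-C1 and C3-H3. On the left stands one molecule, `C[Si](C)(C)[C:9]1=[CH:5][CH2:1]O[CH2:3]1`, a five-membered ring of four carbons and one oxygen, with its double bond between C5 and C9. C1 and C3 are the two ring carbons bonded to the oxygen, and each is a methylene carbon: beside the hydrogen it gives up, each bears one further hydrogen. A trimethylsilyl group sits on C9. On the right stand two molecules, the furan `C[Si](C)(C)[c:9]1[cH:5][cH:1]o[cH:3]1` and dihydrogen, `[H][H]`, whose two hydrogens come from different ring carbons. As drawn in the furan, C5-C9 drops to a single bond. C1-C5 rises to a double bond. C9-C3 rises to a double bond as well.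

The geometries, the harmonic frequencies and the energies all come from one level, B3LYP-D3(BJ)/def2-SVP in the gas phase; both reaction energies are taken between the separate, relaxed molecules of the two sides, the reactant side's energy being taken off the product side's; the class is one in which one molecule becomes two. In electronic energy the reaction energy is 11.8 kcal/mol, with zero-point energy 4.3 kcal/mol: this step's correction comes to -7.5 kcal/mol. Zero-point energy is what vibrations hold even at absolute zero; two molecules made from one have fewer vibrations together than the one had. Taking every class together, over 8,144 computed steps in which one molecule becomes two, none larger than 24 non-hydrogen atoms, -3.8 kcal/mol is the median correction, and from -5.0 kcal/mol to -2.4 kcal/mol lie four in five; for a step whose class is not counted, that gives: electronic reaction energy less 3.8 kcal/mol, margin 1.4 kcal/mol. Set apart as this class, 210 counted steps show a median correction of -7.7 kcal/mol, with -8.9 kcal/mol to -7.6 kcal/mol for four in five; the step told here stands over that range. The reaction energy with zero-point energy of a further step of this class is estimated by its electronic reaction energy less 7.7 kcal/mol, the margin being 1.2 kcal/mol (how far that range reaches from its median); what the margin covers is the correction's spread, not the error of a reaction energy. On this step the coarser rule gives 8.0 kcal/mol against 4.3 kcal/mol computed: 3.7 kcal/mol apart, outside the coarser rule's margin of 1.4 kcal/mol. With the class known, 11.8 kcal/mol less 7.7 kcal/mol comes to 4.1 kcal/mol, which leaves 0.2 kcal/mol to the computed 4.3 kcal/mol, inside the class's margin of 1.2 kcal/mol; on this step the class's rule is the closer of the two; a step beyond the end of the class's range that lies nearer the median can still lie inside the class's margin, which is that range's longer side.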